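A: On seeing `C[O:7][C@:5](C)(O)[CH2:9][NH2:6]>>C[O:7][CH2:9][C@:5](C)(O)[NH2:6]` the forecaster thought of a single event in which O7 and N6 trade places between C5 and C9.

B: What does the drawing give us to work with?

A: C5 carries a methyl group, a hydroxyl group and the methoxy oxygen O7. C9 is a methylene carrying the amino nitrogen N6. C5-O7 and C9-N6 break, while C5-N6 and C9-O7 form.

B: What shape did the forecaster have in mind for the crossing point?

A: The forecaster pictured a puckered four-membered arrangement of C5, C9, N6 and O7. Each heteroatom would bridge the carbon-carbon bond and stand roughly midway between the two carbons.

B: And what would that cost?

A: The forecaster reasoned that four polar bonds partly broken at once would be costly. It thought that the lone pairs on nitrogen and oxygen would help, with the amino group the better bridging partner. It still expected the exchange to cost more than a bond rotation or a proton transfer.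

B: Would the two bonds at nitrogen match?

A: The forecaster reasoned that the hydroxyl and methyl groups would help C5 carry partial positive charge as O7 departed. It expected the new C5-N6 bond to lag a little, with C9-N6 a bit shorter than C5-N6.

B: And the position along the path?

A: The forecaster reasoned that a constitutional isomer with very similar bonding would leave the overall energy change close to neutral. It concluded that the transition state should sit near the middle of the path.

B: Now the calculation. On what footing do its energies stand?

A: What follows is electronic energy at M06-2X/def2-TZVP on geometries from B3LYP-D3(BJ)/def2-SVP in the gas phase wherever nothing else is named, with each barrier counted from the minimum at the reactant end of the path.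

B: How high is the climb?

A: The calculation gives a 92.9 kcal/mol barrier in electronic energy above the minimum at the reactant end of the path at M06-2X/def2-TZVP//B3LYP-D3(BJ)/def2-SVP in the gas phase. The blind forecast of 48.0 kcal/mol for the barrier in electronic energy above the minimum at the reactant end of the path at M06-2X/def2-TZVP//B3LYP-D3(BJ)/def2-SVP in the gas phase lies 44.9 kcal/mol under the calculated value.

B: And the two ends of the path?

A: They are separated by a reaction energy in electronic energy between the minima at the two ends of the path at M06-2X/def2-TZVP//B3LYP-D3(BJ)/def2-SVP in the gas phase that comes to 3.3 kcal/mol.

B: Is the saddle point a true one?

A: The optimised structure has a single imaginary frequency of 727i cm-1.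

B: What are the distances at N6?

A: On the forming side the geometry holds C5-N6 at 1.76 Å at the transition state. The forecast of 2.02 Å for C5-N6 is 0.26 Å longer than the calculated value. The breaking side stands with C9-N6 at 1.66 Å. The forecast of 1.92 Å for C9-N6 is 0.26 Å longer than the calculated value.

B: And at O7?

A: There the computed geometry has C9-O7 at 2.16 Å and C5-O7 at 2.37 Å.

B: How far has each bond come?

A: Bond orders are Wiberg bond orders in the IAO basis and charges are IAO charges, at B3LYP-D3(BJ)/def2-SVP. The bonds to N6 show C5-N6 with a bond order of 0.56 at the transition state and C9-N6 with a bond order of 0.69. The bonds to O7 show C9-O7 with a bond order of 0.20 and C5-O7 with a bond order of 0.08. As a share of the whole change, C5-O7 stands at 94% of its change in bond order, while C9-O7 stands at 19% of its change in bond order.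

B: Which bond moves first along the path?

A: Along the path C5-O7 changes before C9-N6.

B: And over all four bonds?

A: The four forming and breaking bonds have made 50% of their change in bond order on average at the transition state, with a synchronicity of 0.68 at the transition state.

B: So where does the transition state stand?

A: The blind forecast that the transition state would be central holds: this is a central transition state.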